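Good morning, everyone. Begin with the ring of atoms in which the bonds change, and read it off the reaction as drawn: `C/[N:3]=[N+:7](\C)[N-:1]C(=O)C(F)(F)F.C[C:5]([N+](=O)[O-])=[CH2:9]>>C[N:3]1[N:7](C)[N:1](C(=O)C(F)(F)F)[C@:5](C)([N+](=O)[O-])[CH2:9]1`. Which atoms make up that ring? At the saddle point the reacting atoms N3, N7, N1, C5 and C9 form a ring of five atoms, and the shape of this transition state is endo. The step drawn here, read from left to right, is a 1,3-dipolar cycloaddition of an azimine to an alkene.

Now take the partners one at a time. The azimine is `C/[N:3]=[N+:7](\C)[N-:1]C(=O)C(F)(F)F`, and its chain of three nitrogens is the place to start. N3 stands at one end, carries a methyl group and is drawn double-bonded to N7. N7 stands in the middle, carries a second methyl group and bears the formal positive charge. N1 stands at the other end, bears the formal negative charge and carries a trifluoroacetyl group, so a carbonyl carbon with its trifluoromethyl group sits right next to this nitrogen.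

What does the alkene bring? It is `C[C:5]([N+](=O)[O-])=[CH2:9]`. C9 is a methylene end with two hydrogens. C5 carries a methyl group and a nitro group, so both of the alkene's groups sit on this one carbon.

Which bonds have to change on the way to the product, `C[N:3]1[N:7](C)[N:1](C(=O)C(F)(F)F)[C@:5](C)([N+](=O)[O-])[CH2:9]1`? Two bonds form: N3-C9 joins the end of the chain that bears the methyl group to the methylene end, and N1-C5 joins the acylated nitrogen to the carbon that bears the nitro group. N3-N7 drops to a single bond, and C9-C5 drops to a single bond. N7-N1 is drawn as a single bond on both sides of the arrow. The formal charges on N7 and N1 are gone in the product as drawn, while the nitro group keeps its own. Each of the three nitrogens now carries the group it came with, and all five labelled atoms are closed in one ring. C5 is drawn with a defined configuration, and that carbon now holds N1, C9, the methyl group and the nitro group.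

How far a bond has come means the share that it has made of its change in Wiberg bond order between the path's two ends; energies are electronic, at B3LYP-D3(BJ)/def2-SVP, in the gas phase, counted from the complex of the two partners. The step has a barrier of 14.1 kcal/mol and a reaction energy of -25.8 kcal/mol. The saddle point in numbers: N3-C9 1.84 Å (bond order 0.54) and N1-C5 2.49 Å (bond order 0.18). 36%: so far, on the mean, the two forming bonds have come at the saddle point; over 212 steps of the class, computed alike, the median is 38%, and the middle eight tenths run from 34% to 42%: this step lies inside that span. These steps split at their median reaction energy, -29.1 kcal/mol: the more downhill half has its saddle points at a median of 37%, the other half at 39%: in this class the bonds have come less far at the saddle points of the more downhill steps; this step is of the less downhill half. Its class beside two others computed alike, in the order of their median reaction energies; each gives that median and the median of how far the bonds have come at the saddle points: a 1,3-dipolar cycloaddition of a carbonyl oxide to an alkene, 97 steps: -52.6 kcal/mol, 21%; this step's class, 212 steps: -29.1 kcal/mol, 38%; a 1,5-shift of an acyl group between the two oxygens of an enol ester of a 1,3-dicarbonyl compound, 192 steps: +0.3 kcal/mol, 50%. Eight of ten or more of the steps of this step's class keep within 4 points of its median; allow for as much on a next step of the class; less far the more downhill that next step is.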